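How far along its path does the saddle point of this step lie, and where does that place it among the steps of its class?

Begin at the reactant end of the path, before any bond has started to change. The step as drawn is `C/[N+:4]([CH2-:3])=[CH:6]/C#N.C[C:5](C=O)=[CH2:7]>>C[N:4]1[CH2:3][C@:5](C)(C=O)[CH2:7][C@@H:6]1C#N`. The step drawn here, read from left to right, is a 1,3-dipolar cycloaddition of an azomethine ylide to an alkene.

At this end there are two separate molecules. The azomethine ylide `C/[N+:4]([CH2-:3])=[CH:6]/C#N` has the chain C3, N4, C6 as its reacting core. C3 is a methylene end with a formal negative charge. N4 carries the formal positive charge and bears a methyl group; it is joined to C3 by a single bond as drawn and to C6 by a double bond. C6 holds one hydrogen and the cyano group.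

The alkene `C[C:5](C=O)=[CH2:7]` has its double bond between C5 and C7. C7 is a methylene end with two hydrogens. C5 holds no hydrogen: it bears a methyl group and a formyl group.

Two bonds form, both between the two molecules. C6-C7 forms between the carbon with the cyano group and the methylene end of the alkene. C3-C5 forms between the methylene end of the ylide and the carbon with the methyl and formyl groups. Each new bond therefore has a substituted carbon at one end and a methylene carbon at the other. C7-C5 drops to a single bond. No bond breaks in this step.

The product `C[N:4]1[CH2:3][C@:5](C)(C=O)[CH2:7][C@@H:6]1C#N` is a neutral five-membered ring, read around as N4, C3, C5, C7, C6. N4 keeps its methyl group and is now a ring nitrogen with no formal charge, with single bonds to C3 and C6. C6 keeps its hydrogen and its cyano group. C5 keeps its methyl and formyl groups and now has four carbon neighbours. C3 and C7 are ring methylene groups, and their substituents are hydrogens alone. The saddle point on this path has the exo shape, with the formyl group s-trans to the reacting C5-C7 double bond.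

A bond's progress is the share made of its change in Wiberg bond order from end to end of the path; the energies, electronic, in the gas phase, at B3LYP-D3(BJ)/def2-SVP, count from the complex of the two partners. The barrier comes to 5.9 kcal/mol, the reaction energy to -38.7 kcal/mol. At the saddle point C6-C7 measures 2.31 Å (bond order 0.33) and C3-C5 measures 2.43 Å (bond order 0.25). The 258 steps of its class, computed alike, have a median of 27% for how far the two forming bonds have come at the saddle point, and eight of ten lie between 20% and 30%; here it is 29% on the mean: this step lies at the upper edge of that span, within a point of its end. Of these steps the half with a reaction energy of -43.0 kcal/mol or under has its saddle points at a median of 26%, the other half at 27%: within a point of each other: in this class the two halves do not part; this step is of the less downhill half. Three classes, computed alike and ordered by their median reaction energies, each with that median and, behind it, the median of how far the bonds have come at its saddle points: this step's own class, 258 steps: -43.0 kcal/mol, 27%; 36 steps of the kind a transfer of two hydrogens from an amine borane to an imine: -19.1 kcal/mol, 38%; 143 steps of the kind a [2+2] cycloreversion of a beta-lactone to a ketene and a carbonyl compound: +25.4 kcal/mol, 62%. Eight of ten or more of the steps of this step's class keep within 7 points of its median; allow for as much on a next step of the class. For steps of this kind the more reliable ωB97M-V/def2-TZVP puts the reaction energy about 9 kcal/mol lower than B3LYP-D3(BJ)/def2-SVP does, which would make it about -48 kcal/mol for this step. At ωB97M-V/def2-TZVP the median reaction energy for this step's class would be about -52 kcal/mol in place of -43.0 kcal/mol.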